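`[N-:2]=[N+:7]=[O:9].C/[CH:5]=[CH:3]\CC#N>>C[C@@H:5]1[N:2]=[N:7][O:9][C@@H:3]1CC#N`

`[N-:2]=[N+:7]=[O:9].CCC(=O)/[CH:3]=[CH:5]\C>>CCC(=O)[C@@H:3]1[O:9][N:7]=[N:2][C@@H:5]1C`

As drawn, from left to right, either reaction is a 1,3-dipolar cycloaddition of nitrous oxide to an alkene.

The single change between the two structures is the group on C3: the cyanomethyl member carries a cyanomethyl group there, the propanoyl member a propanoyl group. In the cyanomethyl member a methylene carbon joins C3 to the cyano group; in the propanoyl member a carbonyl carbon stands directly on C3 and bears an ethyl group. Nitrous oxide, common to both reactions, is a three-atom chain N2-N7-O9 with a formal positive charge on N7 and a formal negative charge on N2. The alkene is a nitrile in the cyanomethyl member and a ketone in the propanoyl member; in each, the double bond joins C3 to C5, and C5 bears a methyl group. Two bonds form in both reactions: O9-C3 and N2-C5. C3-C5 drops to a single bond, and O9-N7 drops to a single bond. The varied group stands on C3, an atom that gains a bond. Each product holds a five-membered ring of O9, N7, N2, C5 and C3, with N2 and N7 doubly bonded and the varied group outside the ring.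

Every barrier below is an electronic energy at B3LYP-D3(BJ)/def2-SVP; at 1.0 kcal/mol or less a gap counts as too close to call; the energies in both media rest on the geometries optimised in the gas phase; either member's barrier starts from the separated molecules.

For the cyanomethyl member the barrier in the gas phase is 23.3 kcal/mol, for the propanoyl member it is 24.5 kcal/mol; between the two lies a gap of 1.2 kcal/mol, the cyanomethyl member being the lower.

The barriers in a conductor-like polarizable continuum model of toluene are 23.7 kcal/mol for the cyanomethyl member and 25.0 kcal/mol for the propanoyl member; the gap is 1.3 kcal/mol, and the lower barrier is the cyanomethyl member's.

Going from the gas phase to the conductor-like model of toluene, the barrier of the cyanomethyl member moves by +0.4 kcal/mol, that of the propanoyl member by +0.5 kcal/mol; the propanoyl member's barrier less the cyanomethyl member's makes a gap of +1.2 kcal/mol before the change and of +1.3 kcal/mol after, a move of 0.1 kcal/mol.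

Across 214 counted pairs of 201 reactions in this class, the median size of a barrier's move is 0.2 kcal/mol, that of a gap's move 0.2 kcal/mol; 0.5 kcal/mol or less is the move of eight gaps in ten; among the 120 pairs with a called gap in the gas phase the order is the same in the conductor-like model of toluene for 114, the other way round for none and too close to call for 6; this pair is one of those counted.

When a further pair of the class is taken up, the gap in the gas phase stands for the gap in the conductor-like model of toluene, give or take 0.5 kcal/mol in eight cases of ten; a single barrier moves no further here than a gap: 0.2 kcal/mol in the median against 0.2 kcal/mol; the 0.5 kcal/mol comes from the spread of the gaps' moves and says nothing of the error of the continuum model.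

For this pair the gap's move is 0.1 kcal/mol: within the 0.5 kcal/mol that covers eight cases of ten; and the order stands: the lower barrier is the cyanomethyl member's in the gas phase and in the conductor-like model of toluene.

How often such an estimate holds was counted on some computed cases of the class; for further cases it may hold less often.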